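`[N-:9]=[N+:4]=[O:2].COC(=O)O[CH:8]=[C:7](C)C`

Notes for later, one step. The methoxycarbonyloxy group sits on C8 and two methyl groups sit on C7, the two ends of the alkene double bond in `[N-:9]=[N+:4]=[O:2].COC(=O)O[CH:8]=[C:7](C)C>>COC(=O)O[C@H:8]1[O:2][N:4]=[N:9][C:7]1(C)C`. The step drawn here, read from left to right, is a 1,3-dipolar cycloaddition of nitrous oxide to an alkene.

The left side has two separate molecules. Nitrous oxide is a chain of three atoms, N9, N4 and O2, drawn with a formal negative charge on the terminal nitrogen N9 and a formal positive charge on the central nitrogen N4. The other molecule is a carbonate ester: one carbonate oxygen carries a methyl group, and the other carries the alkene carbon C8. The right side has one molecule, built on a five-membered ring of O2, N4, N9, C7 and C8. Two bonds are new, each running from an end of the nitrous oxide chain to an alkene carbon: O2-C8 forms, and N9-C7 forms. No bond is drawn as broken, and no atom leaves. C8-C7 drops to a single bond, and O2-N4 drops to a single bond. The formal charges on N9 and N4 are gone from the drawing of the ring. In the ring, the carbonate oxygen on C8 stands next to O2, and the two methyl groups on C7 stand next to N9. C8 is a stereocentre on the right side, drawn with a defined configuration.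

The two reaction energies told here are taken between the separate, relaxed molecules of the two sides, as the product side's energy less the reactant side's; in this class two molecules become one; everything here is at B3LYP-D3(BJ)/def2-SVP in the gas phase, the geometries and harmonic frequencies too; 298.15 K, every species an ideal gas at 1 atm. This step has an electronic reaction energy of -11.2 kcal/mol; in free energy it stands at 4.0 kcal/mol: a correction of +15.2 kcal/mol. +13.5 kcal/mol is the entropy term by itself: two freely moving molecules have become one, which trades translation and rotation for vibration; the remaining +1.7 kcal/mol of the correction comes from zero-point energy and thermal enthalpy. Taking every class together, over 22,021 computed steps in which two molecules become one, none larger than 28 non-hydrogen atoms, the median correction is +18.1 kcal/mol, four in five from +16.1 kcal/mol to +19.7 kcal/mol; so a step of no known class is estimated by its electronic reaction energy plus 18.1 kcal/mol, with 2.0 kcal/mol as the margin. That count is mostly of cycloadditions, though, and a whole class of any kind can lie outside its margin, often at about 15 kcal/mol. Within the class, over 152 counted steps, the correction has its median at +14.3 kcal/mol; +13.6 kcal/mol to +15.3 kcal/mol holds four of five; this step's own correction lies inside that range. On a further step of the class the estimate of the reaction energy in free energy is its electronic reaction energy plus 14.3 kcal/mol, give or take 1.0 kcal/mol, as far as that range reaches from the median; neither margin says how accurate a reaction energy is at this level: each measures the spread of the correction. For this step the coarser estimate is 6.9 kcal/mol, the computed value 4.0 kcal/mol: 2.9 kcal/mol away, outside the coarser rule's margin of 2.0 kcal/mol. With the class's median instead, -11.2 kcal/mol plus 14.3 kcal/mol makes 3.1 kcal/mol, 0.9 kcal/mol away from the computed 4.0 kcal/mol, inside the class's margin of 1.0 kcal/mol; on this step the class's rule is the closer of the two. On the same geometries ωB97M-V/def2-TZVP gives this step an electronic reaction energy of -17.4 kcal/mol. In free energy that makes -2.2 kcal/mol, so the sign there depends on the level.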